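We put the step on the board: `C/[CH:2]=[CH:5]/Cl.CC(C)[C:9](=[O:3])[O:4][OH:8]>>C[C@H:2]1[C@H:5](Cl)[O:8]1.CC(C)[C:9]([OH:3])=[O:4]`. At the first look the forecaster pictured O8 passing to both alkene carbons in one movement. The step drawn here, read from left to right, is an epoxidation of an alkene by a peracid (the Prilezhaev reaction). Partner A is `C/[CH:2]=[CH:5]/Cl`, which bears C2 and C5, and partner B is `CC(C)[C:9](=[O:3])[O:4][OH:8]`, which bears H8, O3, O4, O8 and C9.

Let us read the drawing slowly. Partner A has a methyl group on C2 and a chlorine on C5. In partner B, O8 bears H8 and is joined to O4, and O4 is joined to C9, which carries the double bond to O3. So C2-O8, C5-O8 and H8-O3 must form, and O8-H8 and O8-O4 must break.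

Now we follow the forecaster's reasoning. The forecaster reasoned that the chlorine on C5 should lower the nucleophilicity of the alkene, which should raise the barrier. The forecaster expected a smaller orbital coefficient on C5 than on C2, and it reasoned that O8 should stand closer to C2 and farther from C5. The forecaster expected the hydrogen transfer to be well under way, with O8-H8 clearly stretched and O3 starting to bind H8. The forecaster reasoned that long forming carbon-oxygen bonds beside a substantially progressed hydrogen transfer and O8-O4 cleavage should make a central transition state.

Let us turn to the calculation and take the geometry at the top of the path. We begin with the two carbons. The optimised structure has C2-O8 measuring 1.93 Å at the transition state and C5-O8 measuring 2.22 Å. The forecast of 2.15 Å for C5-O8 came out 0.07 Å too short, which counts as a hit.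

We move over to the hydrogen. Here the calculation has O8-H8 measuring 0.99 Å at the reactant end of the path and O8-H8 measuring 1.01 Å at the transition state. The forecast of 1.18 Å for O8-H8 came out 0.17 Å too long. On the receiving side of that hydrogen we find H8-O3 measuring 1.61 Å. The peroxide link comes next on the board, with O8-O4 measuring 1.43 Å at the reactant end of the path and O8-O4 measuring 1.86 Å at the transition state.

Lengths alone leave us wanting a common measure for all these bonds, and bond orders are Wiberg bond orders in the IAO basis and charges are IAO charges, at B3LYP-D3(BJ)/def2-SVP. For the two carbons, C2-O8 has made 42% of its change in bond order at the transition state, and C5-O8 has made 25% of its change in bond order. Around O8, O8-O4 has made 49% of its change in bond order. The hydrogen in transit gives us two entries: H8-O3 has made 15% of its change in bond order, and O8-H8 has made 11% of its change in bond order. The several forming and breaking bonds have made 29% of their change in bond order on average. The blind forecast that the transition state would be central does not hold: the transition state is early. Along the path H8-O3 and O8-H8 change together.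

What about the electrons? Between the two molecules, partner A has given up 0.33 e of charge at the transition state, and partner B has taken up 0.33 e of charge at the transition state. On O4 we write down a charge of -0.15 e on O4 at the reactant end of the path and then a charge of -0.34 e on O4 at the transition state.

That leaves the energy, and we save it for the end of the board. Energies are given in electronic energy at ωB97M-V/def2-TZVP//B3LYP-D3(BJ)/def2-SVP in the gas phase and a barrier is counted from the complex of the two partners, unless something else is named. We take the cost of bending each molecule into shape: the electronic distortion energy of partner A at B3LYP-D3(BJ)/def2-SVP in the gas phase, 2.9 kcal/mol, is smaller than that of partner B, 27.8 kcal/mol. Against that cost stands an electronic interaction energy of -16.7 kcal/mol between the two distorted partners at the transition state at B3LYP-D3(BJ)/def2-SVP in the gas phase. Over the whole step the calculation has a -54.1 kcal/mol reaction energy at ωB97M-V/def2-TZVP//B3LYP-D3(BJ)/def2-SVP in the gas phase, in electronic energy, between the minima at the two ends of the path. Counting from the other starting point, we write a 14.1 kcal/mol barrier at B3LYP-D3(BJ)/def2-SVP in the gas phase, in electronic energy, above the separated molecules. For the step itself, we arrive at a 30.8 kcal/mol barrier at ωB97M-V/def2-TZVP//B3LYP-D3(BJ)/def2-SVP in the gas phase, in electronic energy, above the complex of the two partners. The blind forecast of 18.0 kcal/mol for the barrier in electronic energy above the complex of the two partners at ωB97M-V/def2-TZVP//B3LYP-D3(BJ)/def2-SVP in the gas phase came out 12.8 kcal/mol too low.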